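I start from the drawing: `c1ccc(O[C:3]([CH:6]=[C:5]=[O:9])=[O:8])cc1.C[C:2]#[C:7]C>>C[c:2]1[o:8][c:3](Oc2ccccc2)[cH:6][c:5](=[O:9])[c:7]1C`. C5 is the ketene carbon, double-bonded to O9 and to C6. C6 carries one hydrogen and is joined to C3. C3 holds the carbonyl oxygen O8 and the phenoxy group. In the other molecule, C2 and C7 are the two alkyne carbons, and each bears a methyl group. Two bonds form: O8-C2 and C5-C7. C3-C6 gains double-bond character. O8-C3 drops to a single bond. C6-C5 drops to a single bond. C2-C7 drops from a triple to a double bond. The drawn product has a six-membered ring.

As drawn, from left to right, this step is a [4+2] cycloaddition of an alpha-oxoketene with an alkyne to a 4H-pyran-4-one.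

Now my questions. How high is the saddle point? What number do I get for each kind of energy? From which zero do I count? Where does the step end?

I need a convention for the first number. Unless something else is named, an energy here is an electronic energy at ωB97M-V/def2-TZVP on geometries from B3LYP-D3(BJ)/def2-SVP in the gas phase, and a barrier is counted from the separated molecules.

On that footing, the calculation finds a 22.5 kcal/mol barrier in electronic energy above the separated molecules at ωB97M-V/def2-TZVP//B3LYP-D3(BJ)/def2-SVP in the gas phase. I take that as my reference and go through the kinds of energy in turn.

The zero-point term comes in, and I have a 23.7 kcal/mol barrier in electronic energy with zero-point energy above the separated molecules at ωB97M-V/def2-TZVP//B3LYP-D3(BJ)/def2-SVP in the gas phase. Enthalpy is the next kind, and here I write down a 22.8 kcal/mol barrier in enthalpy above the separated molecules at ωB97M-V/def2-TZVP//B3LYP-D3(BJ)/def2-SVP in the gas phase.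

The free energy of activation is the free-energy difference between the saddle point and its starting point, the quantity that fixes the rate constant. In the calculation, this step has a 36.8 kcal/mol barrier in free energy (harmonic, 1 atm) above the separated molecules at ωB97M-V/def2-TZVP//B3LYP-D3(BJ)/def2-SVP in the gas phase.

The low modes are the next thing to treat. With that treatment I arrive at a 36.6 kcal/mol barrier in free energy (low modes after Grimme, 1 atm) above the separated molecules at ωB97M-V/def2-TZVP//B3LYP-D3(BJ)/def2-SVP in the gas phase.

The standard state remains. I switch it and note a 34.9 kcal/mol barrier in free energy (harmonic, 1 M) above the separated molecules at ωB97M-V/def2-TZVP//B3LYP-D3(BJ)/def2-SVP in the gas phase. With the low modes treated as well, the computed value is a 34.7 kcal/mol barrier in free energy (low modes after Grimme, 1 M) above the separated molecules at ωB97M-V/def2-TZVP//B3LYP-D3(BJ)/def2-SVP in the gas phase.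

So far my zero has been the separated molecules. The two partners also form a complex, and that minimum stands at the reactant end of the path. I move my zero there. The same saddle point now has a 28.5 kcal/mol barrier in electronic energy above the complex of the two partners at ωB97M-V/def2-TZVP//B3LYP-D3(BJ)/def2-SVP in the gas phase. For the free energy, I record a 30.4 kcal/mol barrier in free energy (low modes after Grimme, 1 atm) above the complex of the two partners at ωB97M-V/def2-TZVP//B3LYP-D3(BJ)/def2-SVP in the gas phase.

How far apart do the two zeros lie with the method that supplied the geometries? I check that next.

Counted from the complex of the two partners the barrier in electronic energy at B3LYP-D3(BJ)/def2-SVP in the gas phase is 7.3 kcal/mol higher than counted from the separated molecules. One caution: in a basis of this size each partner borrows the other's basis functions once the two are close, which lowers the complex and the transition state by a few kcal/mol against the separated molecules (basis-set superposition).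

Last, I follow the path to its product end. The step has a reaction energy in electronic energy between the minima at the two ends of the path at B3LYP-D3(BJ)/def2-SVP in the gas phase that comes to -40.4 kcal/mol. It also has a reaction energy in electronic energy between the minima at the two ends of the path at ωB97M-V/def2-TZVP//B3LYP-D3(BJ)/def2-SVP in the gas phase that comes to -37.2 kcal/mol.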